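The first thought on seeing `C[C@@H]1C(=O)[C@H]2C[C@]1([OH:3])CC1=C2[C@]2(C)CCCC(C)(C)[C@H]2CC1.CC(C)[C:1](=O)[n+:5]1ccc(N2CCCC2)cc1.CC(=O)[O-:9]>>CC(C)[C:1](=O)[O:3][C@]12CC3=C([C@H](C1)C(=O)[C@H]2C)[C@]1(C)CCCC(C)(C)[C@H]1CC3.CC(=O)[OH:9].c1c[n:5]ccc1N1CCCC1` was that O3 should attack the carbonyl carbon C1 and that O9 of the acetate should take H3. The forecaster had the structures, the bonds that change, the method and the questions, but no number. As drawn, the step is an acyl transfer from an acyl pyridinium ion to an alcohol, with a carboxylate taking the proton.

How high should the barrier be? The forecaster pictured a tight ion pair of the acetate and the pyridinium ring. The forecaster reasoned that charge attraction in the gas phase should hold this pair strongly and raise the barrier. It thought the pyrrolidino group would temper the electrophilicity of C1. The forecaster argued that acetate would be a strong base in the gas phase and that proton removal should be well coupled to attack. The forecaster reasoned that the fully substituted carbon bearing O3 and the branched isopropyl group would make the approach to C1 cost something. The forecaster inferred one figure for the barrier from these points.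

Where should the atoms stand at the transition state? The forecaster reasoned that a neutral alcohol would be a poor nucleophile. It concluded that bonding from O3 to C1 should become substantial only once the proton had largely moved to the acetate. H3 should therefore lie closer to O9 than to O3. The forecaster expected O3-C1 to remain clearly longer than a finished single bond. It inferred one length for each of these two bonds.

What does the energy of the step come to? Both geometries and energies were computed with OrbMol v2 (a neural network potential). The potential approximates ωB97M-V with def2-TZVPD. Every electronic energy carries a correction from a small network taught on like steps at the potential's target DFT level. The zero is the starting minimum, with gas-phase electronic energy; at the reactant end the molecules form a single complex. The step as a whole has a -16.5 kcal/mol reaction energy from start to end of the path, with the products together as one complex. For the climb, the computation finds a 12.3 kcal/mol barrier. The blind guess of 13.0 kcal/mol for the barrier was 0.7 kcal/mol too high. Only one starting conformer and arrangement of the partners was followed.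

What becomes of the bonds that break? C1-N5 and O3-H3 both break between reactant and product. The computed structures carry C1-N5 measuring 1.46 Å at the path's start and C1-N5 measuring 1.55 Å at the transition state. The hydroxyl bond shows O3-H3 at 1.00 Å at the reactant end and O3-H3 measuring 1.26 Å in the transition structure. Wiberg bond orders come from GFN2-xTB. The same geometry has C1-N5 with a bond order of 0.80 in the transition structure and O3-H3 with a bond order of 0.35.

What of the new bond to the acyl carbon? O3-C1 forms between the two sides. The optimised saddle point has O3-C1 with a bond order of 0.39. Its distances come to O3-C1 measuring 1.36 Å in the path's last minimum and O3-C1 measuring 1.90 Å in the transition structure. The guess of 1.75 Å for O3-C1 proved 0.15 Å too short.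

Where does the proton stand? H3-O9 forms between the two sides. The computed saddle point carries H3-O9 with a bond order of 0.48. This bond appears with H3-O9 of length 0.98 Å in the path's last minimum and H3-O9 measuring 1.16 Å at the saddle. The guess of 1.08 Å for H3-O9 ended up 0.08 Å too short. Zero-point energy is not part of the electronic energies, and a hydrogen moves in this step. The path ends with the pyridine off the carbon, and a shallow adduct in between cannot be ruled out at the reference level.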